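We begin with what is drawn on the board, the two molecules `C[N+:3](=[CH2:8])[N-:2]C(=O)C(F)(F)F` and `c1cc([C:6]#[CH:9])ccn1`. Take the trifluoroacetyl compound: C8 is a methylene end doubly bonded to N3, N3 carries a methyl group and a formal positive charge, and N2 beside it carries a formal negative charge and the trifluoroacetyl group. Now the alkyne: C6 and C9 share a triple bond, C6 carries the pyridine ring through the ring carbon opposite the ring nitrogen, and C9 carries a hydrogen.

Two ends meet two ends, and there are two ways to pair them. We write the one as `C[N+:3](=[CH2:8])[N-:2]C(=O)C(F)(F)F.c1cc([C:6]#[CH:9])ccn1>>C[N:3]1[CH2:8][C:6](c2ccncc2)=[CH:9][N:2]1C(=O)C(F)(F)F`. Here C8-C6 forms and N2-C9 forms, the pyridine-bearing carbon ends up bonded to carbon C8, and we call this the substituted carbon at carbon path. We write the other as `C[N+:3](=[CH2:8])[N-:2]C(=O)C(F)(F)F.c1cc([C:6]#[CH:9])ccn1>>C[N:3]1[CH2:8][CH:9]=[C:6](c2ccncc2)[N:2]1C(=O)C(F)(F)F`. Here C8-C9 forms and N2-C6 forms, the pyridine-bearing carbon ends up bonded to N2, and we call this the substituted carbon at nitrogen path. On both, C8-N3 drops to a single bond, and the triple bond between C6 and C9 ends up as a double bond. Each product is drawn with a five-membered ring.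

Which pairing should we back from the structures alone? The forecaster reasoned that C8 would be the electrophilic end of the dipole and N2 the nucleophilic end. The forecaster thought that the pyridine ring would polarize the triple bond and make C9 the site most easily attacked by a nucleophile. The forecaster judged that pairing N2 with C9 and C8 with C6 would give the best orbital overlap. The forecaster argued that on the other path the pyridine ring would sit next to the trifluoroacetyl group on N2, and that the amide would have to twist to make room. The forecaster expected that the substituted carbon at carbon path would have the lower barrier, and it guessed the size of the gap as well.

Now for the energies: barriers are counted from the separated molecules; unless something else is named they are given in electronic energy, in the gas phase, at ωB97M-V/def2-TZVP//B3LYP-D3(BJ)/def2-SVP. The blind forecast that the substituted carbon at carbon path would have the lower barrier does not hold: the barrier in electronic energy above the separated molecules at ωB97M-V/def2-TZVP//B3LYP-D3(BJ)/def2-SVP in the gas phase on the substituted carbon at nitrogen path, 10.7 kcal/mol, is lower than that on the substituted carbon at carbon path, 12.1 kcal/mol. As to the size of the gap, the blind forecast of 3.0 kcal/mol for the gap by which the substituted carbon at carbon path would lie below the other, both barriers taken in electronic energy above the separated molecules at ωB97M-V/def2-TZVP//B3LYP-D3(BJ)/def2-SVP in the gas phase, came out 4.4 kcal/mol too large.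

Setting the two paths side by side in the calculation, the barrier in electronic energy above the separated molecules at ωB97M-V/def2-TZVP//B3LYP-D3(BJ)/def2-SVP in the gas phase of the substituted carbon at nitrogen path lies 1.4 kcal/mol below that of the substituted carbon at carbon path. The substituted carbon at nitrogen path is favoured over the substituted carbon at carbon path, of the paths computed.

Now we walk along each path to its saddle point and ask where the atoms stand. Take the pairing of C8 with C6: the optimised structure has lengths of 2.28 Å for C8-C6 and 2.17 Å for N2-C9 at the transition state of the substituted carbon at carbon path. To talk about how far a bond has come we need a yardstick: the bond orders are of Wiberg's kind, in the IAO basis, at B3LYP-D3(BJ)/def2-SVP. C8-C6 stands at 27% of its change in bond order at the transition state of the substituted carbon at carbon path, and N2-C9 stands at 27% of its change in bond order. Reading the two bonds against each other, N2-C9 and C8-C6 are about equally far along at the transition state of the substituted carbon at carbon path.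

Next comes the pairing of C8 with C9, and we ask the same questions: the optimised structure has lengths of 2.02 Å for C8-C9 and 2.79 Å for N2-C6 at the transition state of the substituted carbon at nitrogen path. C8-C9 stands at 41% of its change in bond order, and N2-C6 stands at 10% of its change in bond order. Set these two bonds side by side and C8-C9 is further along than N2-C6 at the transition state of the substituted carbon at nitrogen path.

Where do the two saddle points stand along their paths? The transition state is early in both paths.

Now the two computed products: the reaction energy in electronic energy between the separate, relaxed molecules of the two sides at ωB97M-V/def2-TZVP//B3LYP-D3(BJ)/def2-SVP in the gas phase on the substituted carbon at carbon path, -59.1 kcal/mol, and that on the substituted carbon at nitrogen path, -58.5 kcal/mol, are about the same. One last comparison of the two barriers remains: the barrier in electronic energy above the separated molecules at B3LYP-D3(BJ)/def2-SVP in the gas phase on the substituted carbon at carbon path, 6.6 kcal/mol, is higher than that on the substituted carbon at nitrogen path, 2.8 kcal/mol.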